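`C[C@H]1[NH:4][C@@:9]1(C#N)[CH3:7]`

Look at N4-C7 and C9-C7 in this reaction, one bond to be made and one to be broken: `C[C@H]1[NH:4][C@@:9]1(C#N)[CH3:7]>>C[C@H]1[NH+:4]([CH3:7])[C-:9]1C#N`. A class here gathers steps in which the same bonds change; in this step a carbon-nitrogen bond forms and a carbon-carbon bond breaks; its fellow members are steps that start from one molecule, from two public data sets, recomputed here. Membership goes by the changing bonds and by which of them share an atom, not by what else the molecule bears; the largest member has 10 non-hydrogen atoms.

Now read the drawing with me. What is the reactant? You see a three-membered ring of one nitrogen and two carbons. The nitrogen, N4, is neutral and carries one hydrogen. One ring carbon carries a hydrogen and a methyl group. The other ring carbon, C9, has four neighbours: N4, the second ring carbon, a cyano group and the methyl carbon C7. Which bond is lost, and which is new? C9-C7 breaks and N4-C7 forms. The two bonds share C7, and you can check for yourself that N4 and C9 are direct neighbours in the ring. In the same step, then, the methyl group C7 changes its partner, from ring carbon to ring nitrogen. What does the product look like? N4 now bears C7 beside its hydrogen and has a positive formal charge, while C9 has three bonds, holds the cyano group and has a negative formal charge.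

B3LYP-D3(BJ)/def2-SVP, gas phase, for energies, geometries and harmonic frequencies alike; in this class one molecule passes through the saddle point, and both barriers count from the minimum at the reactant end of the path. At absolute zero the vibrations still hold energy, the zero-point energy; its change up to the saddle point corrects the electronic barrier. The electronic barrier of this step, 99.0 kcal/mol, becomes 96.7 kcal/mol with zero-point energy: the correction amounts to -2.3 kcal/mol. -2.1 kcal/mol is the median correction over 250 of the class's steps, and -3.1 kcal/mol to -1.7 kcal/mol holds four in five of them; the step told here lies inside that range. For a further step of the class: its electronic barrier less 2.1 kcal/mol, margin 1.0 kcal/mol: enough in at least four of five counted steps. Here: 99.0 kcal/mol less 2.1 kcal/mol leaves 96.9 kcal/mol, against 96.7 kcal/mol computed: 0.2 kcal/mol apart, inside the margin.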